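In the reaction `C[CH:2]=[N+:8]=[N-:7].COC(=O)C1=CC(=O)[CH:1]=[CH:6]C1=O>>COC(=O)C1=CC(=O)[C@H:1]2[C@@H:2](C)[N:8]=[N:7][C@H:6]2C1=O`, C2 of the molecule on the left carries a methyl group and one hydrogen, while C1 and C6 of the molecule on the right each carry one hydrogen and each stand next to a ketone carbon. As drawn, from left to right, this step is a 1,3-dipolar cycloaddition of a diazo compound to an alkene. The molecule on the left is diazoethane: C2 is double-bonded to N8, which bears a formal positive charge, and N8 is double-bonded to the terminal N7, which bears a formal negative charge. The molecule on the right is a quinone with a methyl ester group. Its ring has six carbon atoms, among them two ketone carbons opposite each other. One ring double bond is C1-C6. The other joins the carbon that bears the ester group to a ring carbon with one hydrogen. The product side holds a single molecule with two rings that share one bond. The added ring has five atoms. Its members are C1, C2, N8, N7 and C6, and C1-C6 is the shared bond. Two bonds form: C2-C1 links the methyl-bearing carbon to the quinone ring, and N7-C6 links the terminal nitrogen to it. C1-C6 drops to a single bond, and C2-N8 drops to a single bond. In the product, N8 and N7 carry no formal charge and are joined by a double bond. C1, C2 and C6 each have one hydrogen and are drawn with a defined configuration. By reaction energy is meant the difference between the separate, relaxed molecules of the two sides; all energies are electronic energies in the gas phase; only the level of the energy changes: the geometries are those of B3LYP-D3(BJ)/def2-SVP. From B3LYP-D3(BJ)/def2-SVP to ωB97M-V/def2-TZVP this step's reaction energy goes from -28.2 kcal/mol to -35.2 kcal/mol, a shift of -7.0 kcal/mol. In this class, with 719 steps counted, the same change of level shifts the reaction energy by -5.9 kcal/mol in the median, by -7.4 kcal/mol to -4.4 kcal/mol in eight of ten; among those counted, this step lies inside that span. As to a further step of the class, the reaction energy at ωB97M-V/def2-TZVP is estimated as the one at B3LYP-D3(BJ)/def2-SVP less 5.9 kcal/mol, usually to within 1.5 kcal/mol (how far the span above reaches from its median); that margin is on the change of level alone. Applied to this step, the rule turns -28.2 kcal/mol into -34.1 kcal/mol (less 5.9 kcal/mol); the value computed at ωB97M-V/def2-TZVP is -35.2 kcal/mol; 1.1 kcal/mol apart, inside the margin.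

How often such an estimate holds was counted on some computed cases of the class; for further cases it may hold less often.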